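`O=C1CC[N+:5](=[CH2:6])[N-:9]1.C[CH:4]=[CH2:3]>>C[C@@H:4]1[CH2:6][N:5]2CCC(=O)[N:9]2[CH2:3]1`

`O=C1CC[N+:5](=[CH2:6])[N-:9]1.COC(=O)[CH:4]=[CH2:3]>>COC(=O)[C@@H:4]1[CH2:6][N:5]2CCC(=O)[N:9]2[CH2:3]1`

As drawn, from left to right, either reaction is a 1,3-dipolar cycloaddition of an azomethine imine to an alkene.

Same in both: the dipole, built on a five-membered ring with two adjacent nitrogens, a carbonyl and two ring methylenes. N5 carries the positive charge and is double-bonded to an exocyclic methylene, C6. N9 carries the negative charge and is bonded to the carbonyl carbon. Same too: the alkene's terminal methylene, C3, double-bonded to C4. Two bonds form in each reaction: C6-C4 and N9-C3. No bond breaks as drawn. C6-N5 drops to a single bond, and C4-C3 drops to a single bond. The one change is the group on C4. The methyl member's alkene is propene, with a methyl group there. The methoxycarbonyl member's alkene is methyl acrylate, with a methoxycarbonyl group there, joined to C4 through its carbonyl carbon. In each case the group sits directly on an atom that gains a bond. C3 carries only hydrogens. Each product is neutral, a bicycle of two five-membered rings sharing the nitrogen-nitrogen bond. The original ring keeps its carbonyl. The new ring holds the varied group on C4.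

No structure is optimised anew for either level: the geometries are those of B3LYP-D3(BJ)/def2-SVP; the two barriers have the same kind of zero: the separated molecules; the numbers compared are electronic energies in the gas phase; at 1.0 kcal/mol or less a gap counts as too close to call.

The methyl member's barrier stands at 13.4 kcal/mol and the methoxycarbonyl member's at 3.9 kcal/mol at M06-2X/def2-TZVP, a gap of 9.5 kcal/mol with the methoxycarbonyl member as the lower.

For the methyl member the barrier at ωB97M-V/def2-TZVP is 12.6 kcal/mol, for the methoxycarbonyl member it is 3.1 kcal/mol; the gap is 9.5 kcal/mol, and the lower barrier is the methoxycarbonyl member's.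

The change from M06-2X/def2-TZVP to ωB97M-V/def2-TZVP moves the methyl member's barrier by -0.8 kcal/mol and the methoxycarbonyl member's by -0.8 kcal/mol; the gap, the methoxycarbonyl member's barrier less the methyl member's, stays at -9.5 kcal/mol: unchanged to the tenth.

Among 242 counted pairs that 267 reactions of the class form, a single barrier moves by a median of 0.7 kcal/mol, the gap of a pair by a median of 0.2 kcal/mol, signs left aside; eight of ten gaps stay within 0.4 kcal/mol; of the 189 pairs whose gap is called at M06-2X/def2-TZVP, the order at ωB97M-V/def2-TZVP is the same in 182, the reverse in none and too close to call in 7; this pair is among those counted.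

When a further pair of the class is taken up, the estimate of the gap at ωB97M-V/def2-TZVP is the gap at M06-2X/def2-TZVP, to within 0.4 kcal/mol in eight cases of ten; the barriers themselves move at least twice as far: 0.7 kcal/mol in the median against 0.2 kcal/mol; these numbers are on the change of level alone, not on how true either level is.

Here the gap moves by 0.0 kcal/mol, which is within the allowance of 0.4 kcal/mol; the order of the two holds, with the methoxycarbonyl member the lower at M06-2X/def2-TZVP as at ωB97M-V/def2-TZVP.

How often such an estimate holds was counted on some computed cases of the class; for further cases it may hold less often.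

Each member's transition state is the endo one; the exo paths are not compared here.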